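How high is the barrier for `[cH:10]1[cH:3][n:9][n:11][cH:4][n:7]1.CC[C:5](C(=O)OC)=[CH2:1]>>CC[C@:5]1(C(=O)OC)[C@@H:4]2[N:11]=[N:9][C@@H:3]([CH:10]=[N:7]2)[CH2:1]1`, and what does its transition state look like?

The forecaster pictured the ring as a diene that would close its carbon ends C3 and C4 onto the two alkene carbons. That is a good place for us to begin as well, and we can take the structures slowly before any number appears.

The step drawn here, read from left to right, is a Diels-Alder reaction of an azine with an alkene.

Partner A is `[cH:10]1[cH:3][n:9][n:11][cH:4][n:7]1`, which bears C3, C4, N7, N9, C10 and N11, and partner B is `[CH2:1]=[C:5](CC)C(=O)OC`, which bears C1 and C5.

Now read the drawing atom by atom. In the ring, C3 is bonded to C10 and N9, while C4 stands between N7 and N11. On the alkene, C1 is the unsubstituted methylene end, and C5 carries an ethyl group and the ester group. Two bonds form, C3-C1 and C4-C5, and C5 becomes a quaternary carbon in the adduct. The product as drawn has a double bond between N9 and N11 and another between C10 and N7.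

The forecaster mistook C1 for the most nucleophilic site of the alkene, though the ester makes this carbon the electrophilic end. On the forecaster's premise, that carbon should engage C3 and give the tighter of the two partial bonds. The forecaster judged that C5 would be the burdened end of the alkene, with the ester withdrawing electrons there. The forecaster expected the C4-C5 contact to stay clearly longer, with C4 flanked by two ring nitrogens. On the barrier, the forecaster argued that an alkene with an ester should be a poor donor. It reasoned that setting the methylene on the less electrophilic ring carbon would add to the cost. It thought the new quaternary centre would add to the cost too. The forecaster expected the new carbon-carbon bonds to pay back part of that. The forecaster also expected moderate bond extensions at the saddle point. Those should place it in the central region of the path.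

Keep those expectations in mind while we turn to the calculation, and let us take the geometry before the energy. Along the path the bonds change in one stage. The saddle point has the s-cis shape, with the oxygen of the non-reacting carbonyl group on the same side of its bond to C5 as the double bond C1-C5.

Begin with the methylene end, where the optimised structure has C3-C1 measuring 2.03 Å at the transition state. The forecast of 2.20 Å for C3-C1 proved 0.17 Å too long.

At the other end, the bond to the quaternary carbon comes out with C4-C5 measuring 2.24 Å. The forecast of 2.65 Å for C4-C5 proved 0.41 Å too long.

For scale, the adduct has C3-C1 measuring 1.56 Å at the product end of the path and C4-C5 measuring 1.58 Å.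

Distances are one measure, and the electrons give us another. By bond order is meant the Wiberg bond order in the IAO basis, by charge the IAO charge, at B3LYP-D3(BJ)/def2-SVP. The saddle point carries a bond order of 0.47 for C3-C1 at the transition state and a bond order of 0.33 for C4-C5. Inside the ring, the calculation has a bond order of 1.64 for N9-N11, a bond order of 1.62 for C10-N7 and a bond order of 1.20 for C3-N9. The alkene bond has a bond order of 1.40 for C1-C5.

How far along the path does that put the structure? C3-C1 stands at 49% of its change in bond order, and C4-C5 stands at 36% of its change in bond order. The two forming bonds have made 43% of their change in bond order on average. The blind forecast that the transition state would be central holds: this is a central transition state.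

Two electronic details are worth a look before the energy. Turning to charge, partner A has taken up 0.06 e of charge at the transition state, and partner B has given up 0.06 e of charge at the transition state. Across the two partners, the gap from the HOMO of partner A to the LUMO of partner B at B3LYP-D3(BJ)/def2-SVP, 5.4 eV, is larger than the gap from the HOMO of partner B to the LUMO of partner A at B3LYP-D3(BJ)/def2-SVP, 5.1 eV.

Energy is the last question, and here the level is ωB97M-V/def2-TZVP//B3LYP-D3(BJ)/def2-SVP in the gas phase, energies are told in electronic energy and a barrier is measured from the complex of the two partners, save where something else is named. Across the whole step the calculation has a -12.6 kcal/mol reaction energy in electronic energy between the minima at the two ends of the path at ωB97M-V/def2-TZVP//B3LYP-D3(BJ)/def2-SVP in the gas phase.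

Going from the gas phase to the SMD (solvation model based on density) continuum model of toluene at B3LYP-D3(BJ)/def2-SVP, in electronic energy, raises the barrier, counted from the separated molecules, by 2.1 kcal/mol. Likewise, going from the gas phase to the SMD (solvation model based on density) continuum model of acetonitrile at B3LYP-D3(BJ)/def2-SVP, in electronic energy, raises the barrier, counted from the separated molecules, by 1.5 kcal/mol.

Now the barrier itself, which was your opening question. Keeping the structures of the saddle point and of the minima on both sides as B3LYP-D3(BJ)/def2-SVP gave them, the barrier in electronic energy above the complex of the two partners in the gas phase is 22.5 kcal/mol at B3LYP-D3(BJ)/def2-SVP, 21.5 kcal/mol at M06-2X/6-31G(d), 18.0 kcal/mol at PBE0-D3(BJ)/def2-SVP, 19.4 kcal/mol at PBE0-D3(BJ)/def2-TZVP and 24.1 kcal/mol at ωB97M-V/def2-TZVP. The blind forecast of 26.0 kcal/mol for the barrier in electronic energy above the complex of the two partners at ωB97M-V/def2-TZVP//B3LYP-D3(BJ)/def2-SVP in the gas phase proved 1.9 kcal/mol too high, which counts as a hit.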